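`n1c(-c2c(cc(cc2)F)F)[cH:4][c:8](-[n:6]2[c:2](n(C)c3cnc[cH:10][c:3]23)=[O:5])[c:1]2[cH:9]c[nH]c12`

Start with the neighbours of the bond N6-C8, the single link between the two halves of this molecule: `n1c(-c2c(cc(cc2)F)F)[cH:4][c:8](-[n:6]2[c:2](n(C)c3cnc[cH:10][c:3]23)=[O:5])[c:1]2[cH:9]c[nH]c12`. Of the four atoms beside the axis, C3 belongs to a fused ring, C2 bears a carbonyl oxygen, C1 belongs to a fused ring and C4 bears a hydrogen. One half is a fused imidazolone, a five-membered ring with a methyl group on its other nitrogen, sharing an edge with a pyridine ring. What happens here is a rotation about the bond linking two aromatic rings, through the plane. The other half is a pyrrolopyridine, a pyrrole ring fused to a pyridine ring, with a difluorophenyl group on the far side of C4. H10 sits on the pyridine ring beside C3, H9 sits on the pyrrole ring beside C1, and O5 sits on C2. A neural network potential named OrbMol v2 yielded the energies and coordinates.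

The forecaster, working from the drawing alone, judged the two edges of the flat form separately. On one edge O5 pointed toward C1 and on to H9, and that contact was taken as the main clash, softened only by the outward splay of substituents on five-membered rings and by a little electrostatic pull between the oxygen and the polarised carbon-hydrogen bond. On the other edge H10 met H4, which the forecaster read as a milder repulsion between hydrogens, again eased by the splay at N6. Conjugation across the bond looked weak, as the lone pair on the nitrogen was already shared with the carbonyl and the electron-poor pyridine ring, so little stabilisation offset the crowding. The minimum was therefore pictured as strongly twisted, pulled back from perpendicular only by that mild conjugation and the attraction between oxygen and hydrogen. Reaching the flat form meant taking both contacts at once, with some in-plane bending of the bond and the rings. The forecaster settled on a moderate barrier, higher than for a simple phenyl group on this ring system, on account of H9.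

Now the calculation, starting with the geometry. At the top C3 faces C4 and C2 faces C1. At the top the torsion angle C3-N6-C8-C1 comes to -173°. At the top the angle between the two ring planes comes to 3°; it is about 45° at the outset and about 50° at the finish. The guess for the twist at the start, 60°, lay about 15° too wide. Where C3 passes C4, H10···H4 closes to 1.66 Å at the top. At the top, where C2 meets C1, O5···H9 is down to 2.03 Å. N6-C8 goes from 1.41 Å at the outset to 1.43 Å at the top and to 1.41 Å at the finish. The angle N6-C8-C4 is 119° at the outset, 117° at the top and 120° at the finish. The scale is gas-phase electronic energy, from the first minimum, if nothing else is said. The passage costs a barrier of 10.5 kcal/mol in electronic energy. The barrier is that of one initial conformer. The guess for the barrier in electronic energy, 8.5 kcal/mol, lay 2.0 kcal/mol too low. The potential stands in for ωB97M-V with def2-TZVPD. The thermal treatment gives 11.4 kcal/mol as the free energy of activation at 298 K (low modes after Grimme). The end lies at 0.7 kcal/mol in electronic energy against the start, which counts as level. In free energy at 298 K, end minus start is 0.6 kcal/mol. The passage with C3 facing C1 was not computed.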